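Start at the reactant end of the path, with the two partners as drawn: `CC(=O)[N-:5][N+:7](C)=[CH2:3].C/[CH:8]=[CH:1]\C=O>>CC(=O)[N:5]1[N:7](C)[CH2:3][C@H:8](C)[C@@H:1]1C=O`. As drawn, from left to right, this step is a 1,3-dipolar cycloaddition of an azomethine imine to an alkene.

Take nothing on trust: read the drawing atom by atom. In `CC(=O)[N-:5][N+:7](C)=[CH2:3]`, N5 carries the acetyl group and a formal negative charge, while N7 carries a methyl group and a formal positive charge and is doubly bonded to C3, a methylene end. In `C/[CH:8]=[CH:1]\C=O`, C8 bears a methyl group, C1 bears the formyl group, and a double bond joins the two. The drawing demands two new bonds: C3-C8 forms and N5-C1 forms. C3-N7 drops to a single bond, and C8-C1 drops to a single bond. The product as drawn holds a five-membered ring. On that ring N5 keeps the acetyl group, N7 keeps its methyl group, C8 its methyl group and C1 the formyl group. The transition state of this path is endo, with the formyl group as reference group on the alkene, and s-cis.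

Numbers are accepted here only with their terms attached. Energies are given in electronic energy at B3LYP-D3(BJ)/def2-SVP in the gas phase and a barrier is counted from the complex of the two partners, unless something else is named. By bond order is meant the Wiberg bond order in the IAO basis.

Take C3 and C8, and N5 and C1: how far apart do they stand? 2% into the stretch of the path in which the bonds change, the electronic energy at B3LYP-D3(BJ)/def2-SVP in the gas phase stands at 2.5 kcal/mol above the complex of the two partners; C3-C8 is 2.69 Å long (bond order 0.08), N5-C1 is 2.69 Å long (0.05). The path runs in one stage.

Where, then, does the transition state lie? 35% of the stretch of the path in which the bonds change lies before the transition state. The calculation has the climb to it as a barrier that comes to 7.9 kcal/mol above the complex of the two partners, in electronic energy at B3LYP-D3(BJ)/def2-SVP in the gas phase. Beside it the calculation sets a barrier that comes to 12.9 kcal/mol above the complex of the two partners, in electronic energy at ωB97M-V/def2-TZVP//B3LYP-D3(BJ)/def2-SVP in the gas phase.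

How far have the two forming bonds come at that transition state? Early or late is judged here by the bond orders: on average the two forming bonds have come 33% of their way at the transition state (early under 40%, late over 60%), which makes it early; the place on the way, in per cent of the stretch, is a second measure. Which one has come further there, N5-C1 or C3-C8? At the transition state, N5-C1 is less advanced than C3-C8.

And over the whole path, do C3-C8 and N5-C1 change together or one after the other? Along the path C3-C8 changes before N5-C1. Can that sequence be pinned to places on the stretch? C3-C8 reaches half of its change at 37% of the stretch of the path in which the bonds change, and N5-C1 reaches half of its change at 68% of that stretch.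

Test C3-C8 and N5-C1 once more: how long have they become, and what does the energy say? 97% into the stretch of the path in which the bonds change, the electronic energy at B3LYP-D3(BJ)/def2-SVP in the gas phase stands at 19.8 kcal/mol below the complex of the two partners; C3-C8 is 1.56 Å long (bond order 0.95), N5-C1 is 1.61 Å long (0.87). The path goes on beyond the point at 97% of that stretch: the energy there is still 11.7 kcal/mol above the minimum at the product end of the path. The step as drawn has a -31.5 kcal/mol reaction energy between the minima at the two ends of the path, in electronic energy at B3LYP-D3(BJ)/def2-SVP in the gas phase.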